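How high is the barrier for this step, and how far does the number differ from one level of theory to another?

Let us begin with the drawing, and take our time over it: `Fc1cc(F)cc([C@H:5]2[CH2:7][CH:9]=[N:6]2)c1>>Fc1cc(F)cc(/[CH:5]=[N:6]\[CH:9]=[CH2:7])c1`. The reactant holds a four-membered ring with one nitrogen and three carbons. C5 carries a hydrogen and a phenyl ring with two fluorine atoms. Next to it in the ring stand N6 and the methylene group C7. C9 carries one hydrogen, links C7 to N6, and is double bonded to N6.

Now compare the right-hand side, which is an open chain. The C7-C5 bond breaks. N6-C5 rises to a double bond, and C7-C9 rises to a double bond. C9-N6 drops to a single bond. The fluorinated phenyl ring stays on C5, and C7 ends as a terminal methylene group.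

The step drawn here, read from left to right, is a four-electron ring opening of a 1-azetine.

The saddle point and the minima on both sides were optimised at B3LYP-D3(BJ)/def2-SVP. Each other level we meet today is a single point on those structures. That leaves three questions. How high does the saddle point stand above the reactant? What is the energy difference between the two sides? How far do both numbers differ from level to level?

For the energies, what follows is electronic energy at B3LYP-D3(BJ)/def2-SVP in the gas phase wherever nothing else is named, with each barrier counted from the reactant at its lowest located minimum. The step has a 34.7 kcal/mol barrier in electronic energy above the reactant at its lowest located minimum at B3LYP-D3(BJ)/def2-SVP in the gas phase. For the two ends of the step, the calculation finds a reaction energy in electronic energy between the separate, relaxed molecules of the two sides at B3LYP-D3(BJ)/def2-SVP in the gas phase that comes to -8.1 kcal/mol.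

Now keep the structures and change the functional, with the basis set left as it was. This single point gives a 38.3 kcal/mol barrier in electronic energy above the reactant at its lowest located minimum at PBE0-D3(BJ)/def2-SVP//B3LYP-D3(BJ)/def2-SVP in the gas phase. For the two ends, it has a reaction energy in electronic energy between the separate, relaxed molecules of the two sides at PBE0-D3(BJ)/def2-SVP//B3LYP-D3(BJ)/def2-SVP in the gas phase that comes to -2.3 kcal/mol. Set against the geometry's own level, going from B3LYP-D3(BJ)/def2-SVP to PBE0-D3(BJ)/def2-SVP//B3LYP-D3(BJ)/def2-SVP, in electronic energy in the gas phase, raises the barrier, counted from the reactant at its lowest located minimum, by 3.7 kcal/mol.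

The last level changes the functional and the basis set at once, on the same structures. Here the step has a 40.3 kcal/mol barrier in electronic energy above the reactant at its lowest located minimum at ωB97X-D/6-311+G(d,p)//B3LYP-D3(BJ)/def2-SVP in the gas phase. The two ends are separated by a reaction energy in electronic energy between the separate, relaxed molecules of the two sides at ωB97X-D/6-311+G(d,p)//B3LYP-D3(BJ)/def2-SVP in the gas phase that comes to -1.9 kcal/mol. Against the geometry's own level once more, going from B3LYP-D3(BJ)/def2-SVP to ωB97X-D/6-311+G(d,p)//B3LYP-D3(BJ)/def2-SVP, in electronic energy in the gas phase, raises the barrier, counted from the reactant at its lowest located minimum, by 5.6 kcal/mol.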